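The forecaster's first thought on seeing the two structures: this should be a hard step.

The step as drawn is `CS(=O)(=O)n1[cH:2][cH:5][cH:8][cH:7]1.CC/[CH:3]=[N:6]/C>>CC[C@@H:3]1[C@@H:2]2N(S(C)(=O)=O)[C@@H:7]([CH:8]=[CH:5]2)[N:6]1C`. As drawn, from left to right, this step is a hetero-Diels-Alder reaction of a diene with a heterodienophile. Partner A is `CS(=O)(=O)n1[cH:2][cH:5][cH:8][cH:7]1`, which bears C2, C5, C7 and C8, and partner B is `CC/[CH:3]=[N:6]/C`, which bears C3 and N6.

Reading the drawing first. C2 and C7 are the ring carbons bonded to the sulfonylated nitrogen, with C5 and C8 between them. C3 and N6 carry the double bond of partner B, C3 with the ethyl group and N6 with the methyl group. Two bonds form in the same step, C2-C3 and C7-N6, and the sulfonylated nitrogen ends up as a one-atom bridge in a bicycle. C5-C8 rises to a double bond. C2-C5 and C8-C7 drop to single bonds, and so does C3-N6. This is the exo path.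

Now the forecaster's reasoning, kept apart from the numbers. The forecaster reasoned that the ring would have to surrender its special stabilisation. The sulfonyl group on nitrogen should help somewhat, but the ring should stay a poor diene. The forecaster argued that the partner with the carbon-nitrogen double bond would be poorly matched, with no activating group on either atom. The forecaster thought that bringing two molecules together would add an entropic cost in free energy. The forecaster judged that all three costs would go into the free-energy barrier.

For the geometry, the forecaster pictured electron-rich C2 attacking electrophilic C3. The transition state should then be markedly asynchronous, with C2-C3 fairly advanced and C7-N6 lagging. The forecaster inferred a late transition state because the ring stabilisation would be gone in the product.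

Now the calculation. The setting, unless another is named: free energy (harmonic, 1 atm), ωB97M-V/def2-TZVP//B3LYP-D3(BJ)/def2-SVP, the gas phase, with a barrier measured from the separated molecules.

Orbitals, as a start. Partner A has the HOMO of partner A at -6.4 eV at B3LYP-D3(BJ)/def2-SVP and the LUMO of partner A at -0.2 eV at B3LYP-D3(BJ)/def2-SVP. Partner B has the HOMO of partner B at -6.7 eV at B3LYP-D3(BJ)/def2-SVP and the LUMO of partner B at 0.0 eV at B3LYP-D3(BJ)/def2-SVP. The gap from the HOMO of partner A to the LUMO of partner B at B3LYP-D3(BJ)/def2-SVP, 6.5 eV, and the gap from the HOMO of partner B to the LUMO of partner A at B3LYP-D3(BJ)/def2-SVP, 6.5 eV, are about the same.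

Next, the cost of bending the partners into shape. The 33.8 kcal/mol of electronic energy to distort partner A, the 29.2 kcal/mol of electronic energy to distort partner B and the electronic interaction energy of -33.0 kcal/mol between them add up to the barrier of 30.0 kcal/mol in electronic energy above the separated molecules at B3LYP-D3(BJ)/def2-SVP in the gas phase. The electronic distortion energy of partner A at B3LYP-D3(BJ)/def2-SVP in the gas phase, 33.8 kcal/mol, is larger than that of partner B, 29.2 kcal/mol.

Between the two ends of the step lies a reaction energy of 20.5 kcal/mol between the separate, relaxed molecules of the two sides, in free energy (harmonic, 1 atm) at ωB97M-V/def2-TZVP//B3LYP-D3(BJ)/def2-SVP in the gas phase.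

The calculation arrives at a barrier that comes to 51.4 kcal/mol above the separated molecules, in free energy (harmonic, 1 atm) at ωB97M-V/def2-TZVP//B3LYP-D3(BJ)/def2-SVP in the gas phase. The blind forecast of 36.0 kcal/mol for the barrier in free energy (harmonic, 1 atm) above the separated molecules at ωB97M-V/def2-TZVP//B3LYP-D3(BJ)/def2-SVP in the gas phase lies 15.4 kcal/mol under the calculated value.

On to the geometry of the saddle point, one forming bond at a time. The optimised structure has C2-C3 at 1.87 Å at the transition state. The forecast of 2.10 Å for C2-C3 is 0.23 Å longer than the calculated value.

The second forming bond comes in at C7-N6 at 2.17 Å. The forecast of 2.45 Å for C7-N6 is 0.28 Å longer than the calculated value.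

For scale, the path closes with C2-C3 at 1.57 Å at the product end of the path and C7-N6 at 1.50 Å.

Then the electrons. The charges are IAO charges and the bond orders are of Wiberg's kind, in the IAO basis, at B3LYP-D3(BJ)/def2-SVP. Along the path the bonds change in one stage. The bond order of C2-C3 at the transition state, 0.61, is larger than that of C7-N6, 0.39. Around the ring, the transition state carries a C5-C8 bond order of 1.62 at the transition state, a C2-C5 bond order of 1.17 and a C8-C7 bond order of 1.25. The old double bond of partner B stands at a C3-N6 bond order of 1.32.

Charge moves between the partners as well: partner A has given up 0.18 e of charge at the transition state, and partner B has taken up 0.18 e of charge at the transition state.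

How far have the forming bonds come at the saddle point? C2-C3 has made 64% of its change in bond order at the transition state, and C7-N6 has made 41% of its change in bond order. The two forming bonds have made 52% of their change in bond order on average. The pair shows a synchronicity of 0.78 at the transition state. The blind forecast that the transition state would be late does not hold: this is a central transition state.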